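`C[C:9]1=[C:6](F)[CH2:8][C:1](=O)[O:4][CH2:7]1>>C[C:9]([C:6](F)=[CH2:8])=[CH2:7].O=[C:1]=[O:4]`

`C[C:9]1=[C:6](C=O)[CH2:8][C:1](=O)[O:4][CH2:7]1>>C[C:9]([C:6](C=O)=[CH2:8])=[CH2:7].O=[C:1]=[O:4]`

The two reactions shown share their class: either one, taken from left to right as drawn, is a retro-hetero-Diels-Alder loss of carbon dioxide from a 3,6-dihydro-2-pyranone to a diene.

The fluoro member and the formyl member share one skeleton and one set of bond changes. On the left-hand side of each stands a single molecule, a six-membered ring with one oxygen atom in it. The ring runs from the carbonyl carbon C1 through O4, C7, C9 and C6 to C8, which is bonded to C1, and a methyl group sits on C9. On the right-hand side of each stand two molecules: carbon dioxide, built from C1, O4 and the carbonyl oxygen, and an open-chain diene with the carbon sequence C7, C9, C6, C8. Two ring bonds are gone on the right: C8-C1 breaks and C7-O4 breaks. C8-C6 rises to a double bond, C9-C7 rises to a double bond, O4-C1 rises to a double bond, and C6-C9 drops to a single bond. The one group that is changed stands on C6: a fluorine atom in the fluoro member, a formyl group in the formyl member. On the left-hand side, C6 is itself an atom whose bonds change, and it is next to C8, an end of the C8-C1 bond. On the right-hand side the group sits on C6, an inner carbon of the diene, and the carbon dioxide is the same molecule in the fluoro member and the formyl member.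

The four numbers rest on the structures optimised at B3LYP-D3(BJ)/def2-SVP, on which the harmonic frequencies are computed at the same level; both reaction energies are defined alike: the difference between the separate, relaxed molecules of the two sides, with the left-hand side subtracted; the reaction energies compared come from the single level B3LYP-D3(BJ)/def2-SVP, for the gas phase; lower means more negative or less positive, and a lower member is named only where the two differ by more than 1.0 kcal/mol; free energy is meant at 298.15 K, with each molecule as an ideal gas at 1 atm; where one molecule becomes two, vibration is traded for the free motion of a further molecule, and the entropy so gained puts the reaction energy in free energy below the electronic one.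

The fluoro member's reaction energy in electronic energy amounts to 1.7 kcal/mol, the formyl member's to 4.7 kcal/mol, so that the fluoro member lies 3.0 kcal/mol lower.

In free energy, -11.6 kcal/mol is computed as the reaction energy of the fluoro member, -9.2 kcal/mol as that of the formyl member: the fluoro member is lower in reaction energy by 2.4 kcal/mol.

Run the formyl member's reaction forwards and the fluoro member's backwards, on paper: the energy of that exchange is the formyl member's reaction energy less the fluoro member's.

Between electronic energy and free energy the shifts in reaction energy are -13.3 kcal/mol for the fluoro member, -13.9 kcal/mol for the formyl member; with its sign, the difference is +3.0 kcal/mol before and +2.4 kcal/mol after the change, 0.6 kcal/mol apart.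

Within the class (300 counted pairs from 247 reactions), one reaction energy shifts by 14.4 kcal/mol and a pair's difference by 0.5 kcal/mol (median sizes); in eight pairs out of ten the difference changes by 1.2 kcal/mol at most; a lower member can be named in electronic energy in 215 pairs: in free energy the same member is lower in 176, the other in 1, and the call is too close in 38; this pair is part of that count.

Looking ahead to the next pair of this class, the difference in electronic energy is kept as the estimate in free energy, with 1.2 kcal/mol either way covering eight cases out of ten; the lower member stays the lower in 176 of 215 pairs that can be ranked; for a single reaction energy the median shift is 14.4 kcal/mol, two times the difference's 0.5 kcal/mol or more; the counts compare one setting with the other and give no verdict on the harmonic treatment.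

Carried over unchanged, this pair's difference would be off by 0.6 kcal/mol, within the 1.2 kcal/mol allowed; and the fluoro member keeps the lower reaction energy from electronic energy to free energy.

How often such an estimate holds was counted on some computed cases of the class; for further cases it may hold less often.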